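Two bonds have to be made in `C/[N+:6]([CH2-:3])=[CH:8]/c1ccc(F)cc1.CS[C:4]#[CH:5]>>CS[C:4]1=[CH:5][CH2:3][N:6](C)[C@@H:8]1c1ccc(F)cc1`: C8-C4 and C3-C5. As drawn, from left to right, this step is a 1,3-dipolar cycloaddition of an azomethine ylide to an alkyne.

Reading the drawing atom by atom sets out the task. On the ylide side, `C/[N+:6]([CH2-:3])=[CH:8]/c1ccc(F)cc1`, N6 carries a methyl group and a formal positive charge. It is joined to C3, a methylene end with a formal negative charge, and by a double bond to C8, which bears the fluorophenyl group and one hydrogen. On the alkyne side, `CS[C:4]#[CH:5]`, C4 carries the methylthio group, C5 carries a hydrogen, and a triple bond links the two. The drawn product, `CS[C:4]1=[CH:5][CH2:3][N:6](C)[C@@H:8]1c1ccc(F)cc1`, keeps each of these groups on its atom and holds a five-membered ring made up of N6, C3, C5, C4 and C8. In that ring C8-N6 drops to a single bond, and C4-C5 drops from a triple to a double bond. The formal charges on N6 and C3 are gone from the drawing. C3 has to reach C5, and C8 has to reach C4, so the carbon with the methylthio group ends up bonded to the carbon with the fluorophenyl group. The drawing leaves open how the path runs between these structures.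

For what follows, energies are given in electronic energy at B3LYP-D3(BJ)/def2-SVP in the gas phase, unless something else is named, and a barrier is counted from the complex of the two partners. Likewise, charges are IAO charges and bond orders are Wiberg bond orders in the IAO basis.

Where along the path does the transition state lie? The transition state comes at 21% of the stretch of the path in which the bonds change. How far have the two forming bonds come at that saddle point? The two forming bonds have made 17% of their change in bond order at the transition state, on average: by that measure (under 40% early, over 60% late) it is early; where it lies on the way, in per cent of the stretch, is another measure. How high does the saddle point stand? The calculation gives a barrier of 3.4 kcal/mol in electronic energy above the complex of the two partners at B3LYP-D3(BJ)/def2-SVP in the gas phase. Beside it stands a barrier of 4.4 kcal/mol in electronic energy above the complex of the two partners at ωB97M-V/def2-TZVP//B3LYP-D3(BJ)/def2-SVP in the gas phase.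

The pairs to look at next are C3 with C5 and C8 with C4: at 25% of the stretch of the path in which the bonds change the electronic energy at B3LYP-D3(BJ)/def2-SVP in the gas phase is 3.1 kcal/mol above the complex of the two partners, with C8-C4 at 2.64 Å (bond order 0.18), C3-C5 at 2.29 Å (0.31).

Do the bonds C3-C5 and C8-C4 change together, or one after the other? Along the path C8-C4 lags behind C3-C5. In the computed path, C3-C5 is half changed at 38% of the stretch of the path in which the bonds change, while C8-C4 is half changed at 59% of that stretch. Along the path the bonds change in one stage.

The same four atoms, C8, C4, C3 and C5, are then the ones to watch: at 99% of the stretch of the path in which the bonds change the electronic energy at B3LYP-D3(BJ)/def2-SVP in the gas phase is 57.6 kcal/mol below the complex of the two partners, with C8-C4 at 1.64 Å (bond order 0.91), C3-C5 at 1.53 Å (0.99). The point at 99% of that stretch is not the path's end: its energy stands 19.9 kcal/mol above the minimum at the product end of the path. The step has a -77.5 kcal/mol reaction energy in electronic energy between the minima at the two ends of the path at B3LYP-D3(BJ)/def2-SVP in the gas phase.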